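How far can the median of a class stand in for one of its members? Let us test that on a single rearrangement, and you will start, as you do with a new mechanism, from the drawings.

The reactant is `C[NH:7][C:9](=[O:3])/[C:6](N)=[N:1]/N`. Look at N7: it carries a carbon substituent and a hydrogen, and it is bonded to C9, which holds O3 through a double bond. C9 is joined to C6, and C6 is doubly bonded to N1. Now the product, `C[NH:7][N:1](N)[C:6](N)=[C:9]=[O:3]`. Where is N7 now? It sits on N1. So N7-N1 forms and N7-C9 breaks: the nitrogen group walks from C9 across to N1. What is left along the chain? C9-C6 rises to a double bond, and C6-N1 drops to a single bond. At the saddle point N7, C9, C6 and N1 make up a ring of four atoms, and O3 stands outside that ring.

Before you calculate anything for this molecule, you can ask what its relatives do. What makes them relatives, and how many were counted?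

The members of the class share this much: N7-N1 forms, N7-C9 breaks, and C9-C6 and C9-O3 and C6-N1 change their bond order, from one reactant molecule, in the RGD1 data set, computed anew at B3LYP-D3(BJ)/def2-SVP. Nothing else is shared by rule. The numbers of the class are counted over 43 of the reactions of this class from the RGD1 data set that we have computed anew, each with a path of our own that joins its two ends.

Begin with geometry. How long are the two bonds of N7 at the saddle points of these relatives? For the breaking bond the calculations return a median N7-C9 length of 1.57 Å at the transition states of the class, beside a 10th-percentile N7-C9 length of 1.55 Å. For the forming bond there is a 10th-percentile N7-N1 length of 1.71 Å. What does that say for our own molecule? For the new bond, the class card's estimate of 1.81 Å for N7-N1 at the transition state, made without this reaction, came out 0.05 Å too long. For the old one, the class card's estimate of 1.57 Å for N7-C9 at the transition state, made without this reaction, came out 0.01 Å too short. The optimised saddle point of this reaction itself has 1.76 Å for N7-N1 and 1.58 Å for N7-C9 at the transition state. As to its place along the path, the saddle point is central.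

Now you are ready for energies, and you need a convention: what follows is electronic energy at ωB97M-V/def2-TZVP on geometries from B3LYP-D3(BJ)/def2-SVP in the gas phase wherever nothing else is named, with each barrier counted from the minimum at the reactant end of the path.

What is the anchor? It is a median barrier of the class of 86.4 kcal/mol in electronic energy above the minimum at the reactant end of the path. Keep in mind what kind of number you are holding: a median, and a median is something other than the barrier of the reaction in front of you. Alongside it stands a median reaction energy of the class of 54.1 kcal/mol in electronic energy.

How was the forecast for our molecule, and how did it do? Here the class card's estimate of 86.3 kcal/mol for the barrier in electronic energy above the minimum at the reactant end of the path at ωB97M-V/def2-TZVP//B3LYP-D3(BJ)/def2-SVP in the gas phase, made without this reaction, came out 1.1 kcal/mol too low. How trustworthy is such a forecast across the counted set? Testing the card on itself yields a mean absolute error of 9.7 kcal/mol for the card's own estimate of the barrier in electronic energy (the median of the other members), each member left out in turn. And for 28% of the members the left-out estimate lies within two kcal/mol of the calculated barrier.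

Finally, the molecule's own numbers. From the reactant minimum to the ring of four atoms the calculation finds an 87.4 kcal/mol barrier in electronic energy above the minimum at the reactant end of the path at ωB97M-V/def2-TZVP//B3LYP-D3(BJ)/def2-SVP in the gas phase. And where does the path end? The product minimum corresponds to a reaction energy of 73.2 kcal/mol in electronic energy between the minima at the two ends of the path at ωB97M-V/def2-TZVP//B3LYP-D3(BJ)/def2-SVP in the gas phase.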